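`FC(F)(F)OC[C:8]1([Cl:9])[N:7]=[N:6]1>>FC(F)(F)OC[C:8][Cl:9].[N:7]#[N:6]`

`C1CCC(C[C:8]2([Cl:9])[N:7]=[N:6]2)C1>>C1CCC(C[C:8][Cl:9])C1.[N:7]#[N:6]`

The pair shown is made of two reactions of a single class: from left to right as drawn, a loss of dinitrogen from a diazirine to a carbene each time.

One group is changed between these two drawings: the trifluoromethoxy member has a trifluoromethoxy group where the cyclopentyl member has a cyclopentyl group. On the left-hand side, each member is a single molecule: a three-membered ring of one carbon and two nitrogens, with a chlorine and a side chain on the ring carbon. On the right-hand side, each member has two molecules, the carbene and dinitrogen. The bond changes are the same in both members. C8-N7 and C8-N6 break, and the ring is gone. N7-N6 is drawn double in the ring and triple in dinitrogen, and that third link is the one new bond on the right-hand side. In the carbene, C8 has two bonds, one to Cl9 and one to a methylene carbon. The changed group stands on that methylene carbon on both sides of each reaction, joined through its oxygen in the trifluoromethoxy member and through a ring carbon in the cyclopentyl member. The methylene carbon lies between the group and C8, so the group is one atom removed from the carbon that loses its two nitrogen bonds.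

The four reaction energies are electronic energies, computed at B3LYP-D3(BJ)/def2-SVP; a reaction energy is, for both members, the difference between the separate, relaxed molecules of the two sides, left-hand side subtracted from right-hand side; reaction energies are ranked with their signs, the more negative being the lower, and not ranked at 1.0 kcal/mol or less apart; reactants and products keep their gas-phase structures, and the solvent model is applied to these in a single-point calculation.

For the reaction energy in the gas phase the calculation returns 11.7 kcal/mol for the trifluoromethoxy member and 15.2 kcal/mol for the cyclopentyl member, so that the trifluoromethoxy member lies 3.5 kcal/mol lower.

In a conductor-like polarizable continuum model of acetonitrile the trifluoromethoxy member shows a reaction energy of 9.7 kcal/mol, the cyclopentyl member one of 13.0 kcal/mol; the trifluoromethoxy member's reaction energy is the lower of the two, by 3.3 kcal/mol.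

The difference, the cyclopentyl member's reaction energy less the trifluoromethoxy member's, is itself a reaction energy: that of a formal exchange, the cyclopentyl member's reaction run forwards and the trifluoromethoxy member's run backwards.

As the medium changes, the trifluoromethoxy member's reaction energy shifts by -2.0 kcal/mol, the cyclopentyl member's by -2.2 kcal/mol; the difference between the two changes by 0.2 kcal/mol, from +3.5 kcal/mol to +3.3 kcal/mol.

The count for this class covers 75 pairs built from 57 reactions: a reaction energy shifts by 1.6 kcal/mol in the median, a difference by 0.3 kcal/mol (sizes only); eight in ten differences change by 0.5 kcal/mol at most; of 55 pairs with a lower member in the gas phase, that member is still the lower in the conductor-like model of acetonitrile in 53, the other one in none, and the call is too close in 2; that count includes this pair.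

Given a further pair from this class, the difference in the gas phase is kept as the estimate in the conductor-like model of acetonitrile, with 0.5 kcal/mol either way covering eight cases out of ten; the ranking is kept in 53 of 55 ranked pairs; single reaction energies are shifted at least twice as much, 1.6 kcal/mol against 0.3 kcal/mol in the median; what is measured is the change of medium, not the error of the continuum model.

For this pair the rule is off by 0.2 kcal/mol, a miss within the 0.5 kcal/mol that covers eight pairs in ten; in the gas phase as in the conductor-like model of acetonitrile, the lower reaction energy belongs to the trifluoromethoxy member.

How often such an estimate holds was counted on some computed cases of the class; for further cases it may hold less often.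

The gas-phase reaction energies are better taken from ωB97M-V/def2-TZVP, which on the same geometries gives +5.5 kcal/mol for the trifluoromethoxy member and +9.5 kcal/mol for the cyclopentyl member.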